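I start with what is drawn. The methyl member is `[H]/N=[CH:1]/[C:5](C)(C)[C:7](=[O:9])[NH:3]C`, the hydrogen member `[H]/N=[CH:1]/[C:5](C)(C)[C:7](=[O:9])[NH2:3]`. N3 is the amide nitrogen, bonded to the carbonyl carbon C7. C7 is bonded to C5, which bears two methyl groups and the imine carbon C1. The group that varies sits directly on N3, an atom that takes on one bond and gives up another. N3-C1 forms. C5-C1 breaks. N3-C7 breaks. Four of the labelled atoms, N3, C1, C5 and C7, make the ring at the transition state, and O9 lies outside it. The fragments are `CC(C)=C=O` and an amidine, `[H]/N=C/NC` or `[H]/N=C/N`.

What would a methyl group on N3 do? The forecaster reasoned that N3 would carry positive character while bonded partly to two carbons. It reasoned that an electron-releasing methyl group should steady that nitrogen and sharpen its attack on C1. The forecaster thought that the growing amidine would profit as well. It expected some cost from finding room for the methyl group in the tight ring and from a firmer starting amide bond. The forecaster judged that the electronic help at nitrogen would weigh more, and it expected the methyl member to have the lower barrier by a small margin.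

I fix the convention: the level is ωB97M-V/def2-TZVP//B3LYP-D3(BJ)/def2-SVP in the gas phase and the energies are given in electronic energy, unless something else is named; a barrier is counted from the minimum at the reactant end of the path. On which member: the blind forecast that the methyl member would have the lower barrier holds: the barrier in electronic energy above the minimum at the reactant end of the path at ωB97M-V/def2-TZVP//B3LYP-D3(BJ)/def2-SVP in the gas phase for the hydrogen member, 75.7 kcal/mol, is higher than that for the methyl member, 70.4 kcal/mol. The blind forecast of 2.0 kcal/mol for the gap by which the methyl member would lie below the other, both barriers taken in electronic energy above the minimum at the reactant end of the path at ωB97M-V/def2-TZVP//B3LYP-D3(BJ)/def2-SVP in the gas phase, came out 3.3 kcal/mol too small. From one member to the other, the barrier in electronic energy above the minimum at the reactant end of the path at ωB97M-V/def2-TZVP//B3LYP-D3(BJ)/def2-SVP in the gas phase of the methyl member lies 5.3 kcal/mol below that of the hydrogen member.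

Now the transition states. For the terms, by bond order is meant the Wiberg bond order in the IAO basis, by charge the IAO charge, at B3LYP-D3(BJ)/def2-SVP. I take the new bond at N3 to begin with: the share of its change in bond order that N3-C1 has made at the transition state of the hydrogen member, 60%, and that at the transition state of the methyl member, 62%, are about the same. Next the bond that N3 gives up: the share of its change in bond order that C7-N3 has made at the transition state of the hydrogen member, 39%, and the share of its change in bond order that N3-C7 has made at the transition state of the methyl member, 38%, are about the same. Then the carbon-carbon bond across the ring: the share of its change in bond order that C5-C1 has made at the transition state of the hydrogen member, 43%, and that at the transition state of the methyl member, 41%, are about the same. Within the methyl member, N3-C1 is further along than N3-C7 at the transition state of the methyl member, and at the transition state of the methyl member, C5-C1 and N3-C7 are about equally far along. Within the hydrogen member, N3-C1 is further along than C7-N3 at the transition state of the hydrogen member, and C5-C1 and C7-N3 are about equally far along at the transition state of the hydrogen member. As for position on the path, the transition state is central in both members.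

I go round the ring for charges. At the substituted atom, the charge on N3 at the transition state of the methyl member, -0.17 e, is more positive than that at the transition state of the hydrogen member, -0.32 e. At the imine carbon, the charge on C1 at the transition state of the hydrogen member, 0.12 e, and that at the transition state of the methyl member, 0.11 e, are about the same. At the carbonyl carbon, the charge on C7 at the transition state of the hydrogen member, 0.43 e, and that at the transition state of the methyl member, 0.42 e, are about the same. At the quaternary carbon, the charge on C5 at the transition state of the hydrogen member, -0.10 e, and that at the transition state of the methyl member, -0.10 e, are about the same.

I close with where the step ends: the reaction energy in electronic energy between the minima at the two ends of the path at ωB97M-V/def2-TZVP//B3LYP-D3(BJ)/def2-SVP in the gas phase for the hydrogen member, 32.4 kcal/mol, and that for the methyl member, 33.1 kcal/mol, are about the same.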